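A: One drawing is all there was to start from: `CC(C)[C:1](=[O:9])/[CH:2]=[CH:4]\[O:5][Si:3](C)(C)C>>CC(C)/[C:1]([O:9][Si:3](C)(C)C)=[CH:2]/[CH:4]=[O:5]`.

B: And the forecaster's first thought on seeing it?

A: The forecaster reasoned that the geometry of the C2-C4 double bond would place O5 and O9 on the same side, ready to bracket the silicon.

B: What would the silicon look like between them?

A: It pictured a pentacoordinate-like silicon at the transition state. Both oxygens would sit roughly apical in a trigonal bipyramid, and the three methyl groups should be equatorial.

B: Before we go on, what class of step is this?

A: As drawn, from left to right, this step is a 1,5-shift of a silyl group between the two oxygens of a silyl enol ether of a 1,3-dicarbonyl compound.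

B: Read the bonds off the two structures for me.

A: O9-Si3 forms and O5-Si3 breaks. C1-C2 rises to a double bond, and so does C4-O5. O9-C1 drops to a single bond, and so does C2-C4. The isopropyl group stays on C1 and the three methyl groups stay on the silicon.

B: Good. How hard did the forecaster think this would be?

A: The forecaster argued that silicon tolerates hypervalency well. It concluded that the migration should be facile, and it committed to a figure on that ground.

B: And the position of the transition state along the path?

A: The forecaster judged the step roughly thermoneutral, slightly uphill toward the aldehyde side. It expected a central transition state with the silicon roughly midway between the two oxygens.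

B: What about the two silicon-oxygen distances themselves?

A: Both should be stretched beyond a normal single bond, toward the apical distances of a pentacoordinate silicon. The forecaster expected the breaking O5-Si3 to be a bit longer than the forming O9-Si3, since it judged the step slightly uphill.

B: Then let us turn to the calculation. What are the terms?

A: The level is M06-2X/def2-TZVP//B3LYP-D3(BJ)/def2-SVP in the gas phase and the energies are given in electronic energy, unless something else is named; a barrier is counted from the minimum at the reactant end of the path. The path between `CC(C)C(=O)/C=C\O[Si](C)(C)C` and `CC(C)/C(=C/C=O)O[Si](C)(C)C` runs over a saddle point with a single imaginary frequency of 114i cm-1.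

B: Start with the energies. How do the two ends of the path compare?

A: The calculation places a reaction energy of 0.2 kcal/mol in electronic energy between the minima at the two ends of the path at M06-2X/def2-TZVP//B3LYP-D3(BJ)/def2-SVP in the gas phase.

B: And the climb between them?

A: The step costs a barrier in electronic energy above the minimum at the reactant end of the path at M06-2X/def2-TZVP//B3LYP-D3(BJ)/def2-SVP in the gas phase that comes to 12.1 kcal/mol. The blind forecast of 20.0 kcal/mol for the barrier in electronic energy above the minimum at the reactant end of the path at M06-2X/def2-TZVP//B3LYP-D3(BJ)/def2-SVP in the gas phase was 7.9 kcal/mol too high.

B: Now the bond that breaks. Where does it begin, and where is it at the saddle point?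

A: The path opens with O5-Si3 measuring 1.72 Å at the reactant end of the path. The optimised saddle point has O5-Si3 measuring 1.95 Å at the transition state. The forecast of 1.97 Å for O5-Si3 was 0.02 Å too long, which counts as a hit.

B: And the bond that forms?

A: The saddle point carries O9-Si3 measuring 1.95 Å. The forecast of 1.92 Å for O9-Si3 was 0.03 Å too short, which counts as a hit. At the far side of the path stands O9-Si3 measuring 1.72 Å at the product end of the path.

B: Put the two distances side by side.

A: O9-Si3 at the transition state, 1.95 Å, and O5-Si3, 1.95 Å, are about the same.

B: Lengths are one measure. What do the electrons say?

A: Bond orders are Wiberg bond orders in the IAO basis and charges are IAO charges, at B3LYP-D3(BJ)/def2-SVP. The silicon bridge has an O9-Si3 bond order of 0.44 at the transition state and an O5-Si3 bond order of 0.44.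

B: And the carbon-oxygen chain that links the two oxygens?

A: Along the carbons the saddle point has a C1-C2 bond order of 1.33 and a C2-C4 bond order of 1.39. At the oxygens it has a C4-O5 bond order of 1.44 and an O9-C1 bond order of 1.42.

B: Does the charge on the atoms in transit shift?

A: The migrating silicon carries 1.29 e on Si3 at the reactant end of the path and 1.25 e on Si3 at the transition state. O5 carries -0.52 e on O5 at the reactant end of the path and -0.45 e on O5 at the transition state. O9 carries -0.46 e on O9 at the reactant end of the path and -0.47 e on O9 at the transition state.

B: How far along the way do the two silicon-oxygen bonds stand, then?

A: O9-Si3 stands at 61% of its change in bond order. O5-Si3 stands at 38% of its change in bond order. The two forming and breaking bonds have made 49% of their change in bond order on average, and the calculation gives a synchronicity of 0.76 at the transition state.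

B: And the motion across the saddle point?

A: O9-Si3 makes up 49% of the stretching of the two forming and breaking bonds in the imaginary mode. O5-Si3 makes up 51% of the stretching of the two forming and breaking bonds in the imaginary mode.

B: Which leaves the position of the transition state.

A: The blind forecast that the transition state would be central holds: the transition state is central.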